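Start with the two drawings, `CC(=O)c1ccc[c:9]([N:8]=[N+:3]=[N-:2])[n:5]1` and `[N-:2]=[N+:3]=[N:8][c:9]1cccc(-c2ccoc2)[n:5]1`. Each is a pyridine with an azide on C9, and C9 is bonded to the ring nitrogen N5. The azide chain runs from C9 through N8 and N3 to its end atom, N2. The ring, the azide and its position are the same in both drawings. In the reaction, N5-N2 forms and the end of the azide closes back onto the ring nitrogen. The product has a five-membered ring fused onto the pyridine, and `CC(=O)c1ccc[c:9]([N:8]=[N+:3]=[N-:2])[n:5]1>>CC(=O)c1ccc[c:9]2[n:8][n:3][n:2][n:5]12` gives the atoms for the acetyl member.

The one change is the group on the ring carbon at the other side of N5 from C9: an acetyl group in one member and a 3-furyl group in the other. That carbon is not a reacting atom, but it is bonded to N5, which is one.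

The forecaster reasoned that N5 would donate its lone pair to the azide. It expected anything draining electron density from the ring to make N5 a poorer donor and give a higher barrier. The forecaster judged that the acetyl group would pull density away from N5. It expected the 3-furyl group to act as a mild donor and leave N5 available. The forecaster concluded that the 3-furyl member would have the lower barrier, and it also put a figure on the gap.

Time to put energies on this: the level is ωB97M-V/def2-TZVP//B3LYP-D3(BJ)/def2-SVP in the gas phase and the energies are given in electronic energy, unless something else is named; a barrier is counted from the reactant at its lowest located minimum. The blind forecast that the 3-furyl member would have the lower barrier holds: the barrier in electronic energy above the reactant at its lowest located minimum at ωB97M-V/def2-TZVP//B3LYP-D3(BJ)/def2-SVP in the gas phase for the 3-furyl member, 19.5 kcal/mol, is lower than that for the acetyl member, 20.7 kcal/mol. On the size of the gap, the blind forecast of 2.5 kcal/mol for the gap by which the 3-furyl member would lie below the other, both barriers taken in electronic energy above the reactant at its lowest located minimum at ωB97M-V/def2-TZVP//B3LYP-D3(BJ)/def2-SVP in the gas phase, came out 1.3 kcal/mol too large, which counts as a hit. Going from the 3-furyl group to the acetyl group, the barrier in electronic energy above the reactant at its lowest located minimum at ωB97M-V/def2-TZVP//B3LYP-D3(BJ)/def2-SVP in the gas phase of the acetyl member lies 1.2 kcal/mol above that of the 3-furyl member.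

Now to the transition states. The change sits beside N5, and the bond to ask about is N5-N2. By bond order is meant the Wiberg bond order in the IAO basis, at B3LYP-D3(BJ)/def2-SVP. The share of its change in bond order that N5-N2 has made at the transition state of the 3-furyl member, 36%, and that at the transition state of the acetyl member, 39%, are about the same. Along the reaction path, the transition state is early in both members.

Then the end of the step, with the closed rings in hand. The reaction energy in electronic energy between the separate, relaxed molecules of the two sides at ωB97M-V/def2-TZVP//B3LYP-D3(BJ)/def2-SVP in the gas phase for the acetyl member, -0.5 kcal/mol, is higher than that for the 3-furyl member, -4.7 kcal/mol.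

A final pair of barriers comes from the method behind the geometries: the barrier in electronic energy above the reactant at its lowest located minimum at B3LYP-D3(BJ)/def2-SVP in the gas phase for the 3-furyl member, 19.6 kcal/mol, is lower than that for the acetyl member, 21.3 kcal/mol.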